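How high is the barrier of the step below, and how far does that number differ from level to level on a single set of geometries?

The step as drawn is `CN(C)[C:6](=[S:3])[O:4][CH2:1]/[CH:2]=[CH:5]/c1ccco1>>CN(C)[C:6]([S:3][C@H:5](c1ccco1)[CH:2]=[CH2:1])=[O:4]`. On the left, C6 carries the dimethylamino group, a double bond to S3 and a single bond to O4. O4 holds the methylene carbon C1, C1 is joined to C2, and C2 is double-bonded to C5, which bears the furan ring. On the right, S3 is bonded to C5, the carbon with the furan ring, and C1 is the methylene end of a terminal double bond. Reading the two sides against each other, S3-C5 forms and O4-C1 breaks. C6-O4 rises to a double bond and C1-C2 rises to a double bond, while S3-C6 drops to a single bond and C2-C5 drops to a single bond. The step drawn here, read from left to right, is a [3,3] rearrangement of an O-allylic thiono compound to the S-allylic thiolo compound, drawn as one step.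

The saddle point and the minima on both sides were optimised at B3LYP-D3(BJ)/def2-SVP, and at that saddle point the reacting atoms form a ring of six atoms, in a chair. The other two levels are single points on those geometries. How high does the saddle point stand above the reactant, what separates reactant and product in energy, and how far do these numbers differ from one level to another?

Unless the sentence names something else, read every energy as electronic energy at B3LYP-D3(BJ)/def2-SVP in the gas phase and every barrier as measured from the reactant at its lowest located minimum. The calculation finds a barrier of 27.2 kcal/mol in electronic energy above the reactant at its lowest located minimum at B3LYP-D3(BJ)/def2-SVP in the gas phase. The step comes with a reaction energy that comes to -3.6 kcal/mol in electronic energy between the reactant and the product, each at its lowest located minimum at B3LYP-D3(BJ)/def2-SVP in the gas phase.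

One functional now replaces the other on the same basis set, which leads to ωB97X-D/def2-SVP. This single point yields a barrier of 35.5 kcal/mol in electronic energy above the reactant at its lowest located minimum at ωB97X-D/def2-SVP//B3LYP-D3(BJ)/def2-SVP in the gas phase. For the two ends of the step it yields a reaction energy that comes to -3.5 kcal/mol in electronic energy between the reactant and the product, each at its lowest located minimum at ωB97X-D/def2-SVP//B3LYP-D3(BJ)/def2-SVP in the gas phase. Going from B3LYP-D3(BJ)/def2-SVP to ωB97X-D/def2-SVP//B3LYP-D3(BJ)/def2-SVP, in electronic energy in the gas phase, raises the barrier, counted from the reactant at its lowest located minimum, by 8.3 kcal/mol.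

With ωB97X-D kept, a second basis set replaces the first, which leads to ωB97X-D/def2-TZVP. Here the step has a barrier of 33.7 kcal/mol in electronic energy above the reactant at its lowest located minimum at ωB97X-D/def2-TZVP//B3LYP-D3(BJ)/def2-SVP in the gas phase. Its two ends are separated by a reaction energy that comes to -5.9 kcal/mol in electronic energy between the reactant and the product, each at its lowest located minimum at ωB97X-D/def2-TZVP//B3LYP-D3(BJ)/def2-SVP in the gas phase. Going from B3LYP-D3(BJ)/def2-SVP to ωB97X-D/def2-TZVP//B3LYP-D3(BJ)/def2-SVP, in electronic energy in the gas phase, raises the barrier, counted from the reactant at its lowest located minimum, by 6.5 kcal/mol.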